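`[Au+:4]<-1(<-[C:5](C[NH:1][C:7](=[O:3])Cc2csc(NC(CSc3ncccc3)=O)[n:2]2)#[CH:6]1)<-[P:8](c1c(-c2ccccc2)cccc1)(C(C)(C)C)C(C)(C)C`

The organic partner is an amide whose nitrogen carries H1 and a propargyl group, and its alkyne C5-C6 is held side-on by the gold cation Au4. `[Au+:4]<-1(<-[C:5](C[NH:1][C:7](=[O:3])Cc2csc(NC(CSc3ncccc3)=O)[n:2]2)#[CH:6]1)<-[P:8](c1c(-c2ccccc2)cccc1)(C(C)(C)C)C(C)(C)C>>[Au:4](<-[P:8](C(C)(C)C)(C(C)(C)C)c1ccccc1-c1ccccc1)/[CH:6]=[C:5]1\C[NH+:1]=[C:7]([O:3]1)Cc1csc(NC(CSc2ncccc2)=O)[n:2]1`

The origin of both geometries and energies is the neural network potential OrbMol v2. Reading outward from the metal, C5 bears the methylene that leads to the amide nitrogen, C6 bears a hydrogen, and C7 carries the carbonyl oxygen O3. What happens here is the attack of an amide oxygen on an alkyne bound to gold. At the start Au4 bears a biphenylyl di-tert-butylphosphine. From C7 a methylene leads to a thiazole ring with ring nitrogen N2, and a second amide on that ring carries a chain ending in a sulfur-linked pyridine. The whole is a cation with one charge, taken without a counterion. In the drawing C5-O3 forms, and Au4-C5 breaks. The end drawing holds an oxazolinium ring made of O3, C5, the methylene, the nitrogen carrying H1 and C7, while Au4 stays on C6, a vinyl carbon joined to C5 by a double bond. This is a single step of the cycle, from a complex treated as already formed.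

The drawing leaves several matters open. How far has O3 travelled towards C5 at the top of the path, and how far has Au4 left C5 by then? Does the metal settle onto C6 on the way? Do the alkyne and the carbonyl stretch early, or only afterwards? How does the angle at C6 open, and does the line through P8, Au4 and C6 stay straight? Does H1 stay within reach of N2? What does the step cost?

The bonds in play come first. At the saddle point C5-O3 is 2.02 Å, in the product form 1.48 Å. Au4-C5 is 2.70 Å at the saddle, against 2.35 Å in the reactant form and 2.95 Å in the product form. The metal comes next. At the saddle point Au4-C6 is 2.12 Å; it is 2.23 Å in the reactant form and 2.06 Å in the product form. The multiple bonds follow. C6-C5 runs from 1.22 Å in the reactant form to 1.25 Å at the saddle and to 1.31 Å in the product form. In the reactant form O3-C7 is 1.22 Å, at the transition state 1.24 Å, in the product form 1.30 Å. Then come the angles. The angle Au4-C6-C5 reads 103° at the transition state, against 80° in the reactant form and 120° in the product form. At the saddle point the angle P8-Au4-C6 is 178°, in the product form 179°. The distance H1···N2 is 2.0 Å at all three points.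

The energies remain. OrbMol v2 aims to copy ωB97M-V/def2-TZVPD, and a small network trained at that level on like steps corrected the electronic energies. Zero-point energy is left out of the electronic energies. The measure is gas-phase electronic energy, from the first minimum. The path to the transition state climbs a 9.0 kcal/mol barrier. One starting conformer lies behind the barrier. The step ends 2.9 kcal/mol below its start, which leaves a return barrier of 11.9 kcal/mol.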